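Start with the bonds to make and break, read off the atom labels of the drawing: `O=[N+]([O-])[C@@H]1[C@@H](C2CC2)[C@@H:6]2[CH:7]=[N:9][C@H:2]1[N:3]=[N:5]2>>O=[N+]([O-])[C@@H]1[C@@H](C2CC2)[CH:6]=[CH:7][N:9]=[CH:2]1.[N:5]#[N:3]`. As drawn, from left to right, this step is a retro-Diels-Alder loss of dinitrogen from the bicyclic adduct of an azine and an alkene. Two bonds break, C6-N5 and N3-C2, and no new bond joins two atoms that start out apart. On the left stands one molecule, a cage with two bridgehead carbons, C6 and C2, linked by three two-atom bridges. One bridge is N3 and N5, joined to each other by a double bond, with N5 on C6 and N3 on C2. The second is C7 and N9, also joined by a double bond, with C7 on C6 and N9 on C2. The third is a pair of saturated carbons: the one on C6 bears a cyclopropyl group, and the one on C2 bears a nitro group. Each bridgehead carries one hydrogen. On the right stand two molecules. N5 and N3 leave as dinitrogen, and N5-N3 rises to a triple bond. The other product has one ring of six atoms, five carbons and one nitrogen. In that ring C6-C7 rises to a double bond, C2-N9 rises to a double bond, and N9-C7 drops to a single bond. A reaction energy is the difference between the separate, relaxed molecules of the two sides; all energies are electronic energies in the gas phase; one set of geometries, optimised at B3LYP-D3(BJ)/def2-SVP, serves both levels. From B3LYP/def2-SVP to B3LYP-D3(BJ)/def2-SVP this step's reaction energy goes from -36.1 kcal/mol to -30.8 kcal/mol; that is a shift of +5.3 kcal/mol. For this class (538 counted steps), the same change of level shifts the reaction energy by +5.4 kcal/mol in the median, by +4.8 kcal/mol to +5.9 kcal/mol in eight of ten; this step, one of those counted, lies inside that span. On a further step of the class, the estimate of the reaction energy at B3LYP-D3(BJ)/def2-SVP is the value at B3LYP/def2-SVP plus 5.4 kcal/mol, give or take 0.6 kcal/mol, that span's farthest reach from its median; the margin tells how well the one level can stand in for the other in this class, not how accurate either is. Worked on this step, -36.1 kcal/mol plus 5.4 kcal/mol makes -30.7 kcal/mol; the calculation at B3LYP-D3(BJ)/def2-SVP has -30.8 kcal/mol, 0.1 kcal/mol away, inside the margin.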